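The forecaster thought of the weak nitrogen-oxygen link in the five-membered ring, at the first sight of the structures.

The reaction as drawn is `COc1cc2[c:2]([C:9](=[O:1])[O-:8])[n:10][o:7][c:5]2cc1Cl>>COc1cc([C:2]#[N:10])[c:5]([O-:7])cc1Cl.[C:9](=[O:1])=[O:8]`.

The step drawn here, read from left to right, is a Kemp decarboxylation, in which a 1,2-benzisoxazole-3-carboxylate loses carbon dioxide in one step as the N-O bond breaks.

What stands on each side of the arrow? On the left, the anion carries its formal charge on a carboxylate, whose carbon is C9 and whose oxygens are O1 and O8. C9 is attached to the ring carbon C2. From C2 the ring runs on to N10, then to O7, then to C5, and C5 belongs to the benzene ring, which also bears a methoxy group and a chlorine. On the right, C2 and N10 make up a cyano group, O7 is a phenoxide oxygen on C5, and C9 has left with O1 and O8 as carbon dioxide. Two bonds break as drawn, C9-C2 and N10-O7, and no new pair of atoms is joined.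

What would a forecaster make of the barrier? The forecaster expected a large driving force from three sources: the expelled gas molecule, the opened ring with its weak link, and the strong triple bond of the cyano group. The forecaster reasoned that the continuum would leave the carboxylate unanchored. It argued that this should ease the barrier. It guessed a figure from these two thoughts.

How should the two breaking bonds stand at the transition state? The forecaster pictured the two cleavages as concerted but asynchronous, with the loss of carbon dioxide in the lead. It expected C9-C2 to be stretched well beyond a normal single bond. It expected N10-O7 to lag and to be stretched from its normal length by less.

What look should the transition state have? The forecaster judged that a strongly exothermic step should avoid a late transition state. The forecaster concluded that the transition state should be central, with one bond largely gone and the other beginning to break.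

Now the calculation, and first the height of the climb. Barriers are counted from the minimum at the reactant end of the path; unless something else is named they are given in electronic energy, in a conductor-like polarizable continuum model of acetonitrile, at ωB97M-V/def2-TZVP//B3LYP-D3(BJ)/ma-def2-SVP (with p functions on hydrogen); the geometries were optimised in that medium too. The saddle point on this path has a single imaginary frequency of 414i cm-1. The climb to it comes out as a barrier of 29.3 kcal/mol in electronic energy above the minimum at the reactant end of the path at ωB97M-V/def2-TZVP//B3LYP-D3(BJ)/ma-def2-SVP (with p functions on hydrogen) in a conductor-like polarizable continuum model of acetonitrile. The blind forecast of 19.0 kcal/mol for the barrier in electronic energy above the minimum at the reactant end of the path at ωB97M-V/def2-TZVP//B3LYP-D3(BJ)/ma-def2-SVP (with p functions on hydrogen) in a conductor-like polarizable continuum model of acetonitrile came out 10.3 kcal/mol too low.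

And the energy between the two ends? The computed path has a reaction energy of -23.5 kcal/mol in electronic energy between the minima at the two ends of the path at ωB97M-V/def2-TZVP//B3LYP-D3(BJ)/ma-def2-SVP (with p functions on hydrogen) in a conductor-like polarizable continuum model of acetonitrile.

How far have the two bonds come at the saddle point? Charges are IAO charges and bond orders are Wiberg bond orders in the IAO basis, at B3LYP-D3(BJ)/ma-def2-SVP (with p functions on hydrogen). Here C9-C2 has made 46% of its change in bond order at the transition state, and N10-O7 has made 67% of its change in bond order. The two breaking bonds have made 57% of their change in bond order on average. The blind forecast that the transition state would be central holds: the transition state is central. On the sequence, along the path C9-C2 lags behind N10-O7. The blind forecast that the loss of carbon dioxide would lead does not hold. Along the path the bonds change in one stage, with a synchronicity of 0.82 at the transition state. Of the stretching of the two breaking bonds in the imaginary mode, C9-C2 makes up 48%.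

Which bond orders does that structure hold? The two breaking bonds stand at C9-C2 with a bond order of 0.49 at the transition state and N10-O7 with a bond order of 0.36. Around the ring the structure has C2-N10 with a bond order of 2.14 and O7-C5 with a bond order of 1.33. The departing carbon dioxide unit has O8-C9 with a bond order of 1.67 and C9-O1 with a bond order of 1.67.

Where does the charge go? The two ends of the breaking ring bond are the atoms to read. The oxygen end has O7 with a charge of -0.20 e at the reactant end of the path and O7 with a charge of -0.52 e at the transition state. The nitrogen end has N10 with a charge of -0.15 e at the reactant end of the path and N10 with a charge of -0.21 e at the transition state.

One question remains, the distances themselves. Starting from C9-C2 at 1.53 Å at the reactant end of the path, the path reaches C9-C2 at 1.81 Å at the transition state. The forecast of 2.05 Å for C9-C2 came out 0.24 Å too long.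

The ring bond is the other distance to settle. Its path runs from N10-O7 at 1.40 Å at the reactant end of the path to N10-O7 at 2.12 Å at the transition state. The forecast of 1.75 Å for N10-O7 came out 0.37 Å too short.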